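`C[CH:8]=[N+:4]=[N-:6].CO[C:7]#[CH:3]>>CO[C:7]1=[CH:3][N:6]=[N:4][C@@H:8]1C`

`CC(=O)[CH:8]=[N+:4]=[N-:6].CO[C:7]#[CH:3]>>CO[C:7]1=[CH:3][N:6]=[N:4][C@@H:8]1C(C)=O`

The two reactions shown share their class: either one, taken from left to right as drawn, is a 1,3-dipolar cycloaddition of a diazo compound to an alkyne.

The one change between the two structures is the group on C8: a methyl group in the methyl member, an acetyl group in the acetyl member. On the left-hand side of each reaction stand two separate molecules. One is the diazo compound, with the chain C8, N4, N6, a formal plus charge on N4 and a formal minus charge on N6. The other is methoxyacetylene, whose triple bond joins C7, the carbon bearing the methoxy group, to C3. On the right-hand side stands one molecule without formal charges, built on a ring of five atoms: C8, C7, C3, N6, N4. Two bonds form, C8-C7 and N6-C3, and no connection between atoms is gone. C8-N4 drops to a single bond, and the triple bond between C7 and C3 appears as a double bond on the right-hand side. The changed group stands directly on an atom whose bonds change: on the diazo carbon C8 on the left-hand side, and on the ring carbon C8, bonded to N4 and C7, on the right-hand side. In the acetyl member the carbonyl carbon is the atom attached to C8, and the carbonyl oxygen stands two bonds from C8.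

Which member has the lower, that is the more negative, reaction energy is said only for differences above 1.0 kcal/mol; a reaction energy is, for both members, the difference between the separate, relaxed molecules of the two sides, left-hand side subtracted from right-hand side; only the kind of energy changes; level and medium stay B3LYP-D3(BJ)/def2-SVP and the gas phase; the four numbers rest on the structures optimised at B3LYP-D3(BJ)/def2-SVP, on which the harmonic frequencies are computed at the same level; zero-point correction means adding, for each molecule, the energy that its harmonic vibrations keep at absolute zero. In electronic energy, -65.8 kcal/mol is computed as the reaction energy of the methyl member, -54.9 kcal/mol as that of the acetyl member, so that the methyl member lies 10.9 kcal/mol lower. The reaction energies in the zero-point-corrected energy are -60.2 kcal/mol (the methyl member) and -50.0 kcal/mol (the acetyl member): a difference of 10.2 kcal/mol, and the methyl member lies lower. The difference, the acetyl member's reaction energy less the methyl member's, is what a formal exchange would cost or give: the acetyl member's reaction forwards together with the methyl member's backwards. The shifts from electronic energy to the zero-point-corrected energy are +5.6 kcal/mol (the methyl member) and +4.9 kcal/mol (the acetyl member); that takes the difference from +10.9 kcal/mol to +10.2 kcal/mol: a change of 0.7 kcal/mol. The count for this class covers 566 pairs built from 491 reactions: by size, reaction energies shift by 4.8 kcal/mol in the median and differences change by 0.2 kcal/mol; eight in ten differences change by no more than 0.5 kcal/mol; a lower member is named in electronic energy in 448 pairs; in the zero-point-corrected energy that member stays lower in 440, gives way in none, and the call is too close in 8; this pair is one of the pairs counted for the class. For one more pair from the class, estimate the difference in the zero-point-corrected energy by the one in electronic energy; eight times out of ten the two lie within 0.5 kcal/mol; in 440 of the 448 ranked pairs the lower member stays the same; for a single reaction energy the median shift is 4.8 kcal/mol: at least twice a difference's 0.2 kcal/mol; the 0.5 kcal/mol reflects how the differences scatter, not how accurate the harmonic treatment is. In this pair the difference changes by 0.7 kcal/mol, outside the rule's 0.5 kcal/mol; the methyl member stays the lower member, in electronic energy and in the zero-point-corrected energy.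

How often such an estimate holds was counted on some computed cases of the class; for further cases it may hold less often.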